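Look at the reaction as drawn: `C/[N+:2]([CH2-:9])=[CH:1]\[C:5](C)=O.Cl[C:4]#[CH:3]>>C[N:2]1[CH2:9][C:4](Cl)=[CH:3][C@@H:1]1[C:5](C)=O`. What sits on the reacting atoms? C1 carries one hydrogen and an acetyl group, bound through its carbonyl carbon C5, and C1 is double-bonded to N2, which bears a methyl group and the formal plus charge. On the other side of N2 stands C9, a methylene end with the formal minus charge. In the other molecule, C4 carries the chlorine and C3 a hydrogen, and a triple bond joins the two. As drawn, from left to right, this step is a 1,3-dipolar cycloaddition of an azomethine ylide to an alkyne.

Which bonds must form? You can read that off the two sides: C1-C3 forms and C9-C4 forms, so a ring of five atoms closes, with N2 in it. In the product a double bond joins C3 and C4, the C1-N2 double bond has become a single bond, and the chlorine is still on C4.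

Now to the calculation. The saddle point and the minima on both sides were optimised at B3LYP-D3(BJ)/def2-SVP, and every other level here is a single point on those geometries. The optimised saddle point has the s-cis shape: the carbonyl group on C1 has its oxygen on the same side of its bond to C1 as the double bond to N2. Two questions are open. How high is the barrier, and how far does the number differ from level to level?

The setting, unless another is named: electronic energy, B3LYP-D3(BJ)/def2-SVP, the gas phase, with a barrier measured from the separated molecules. The calculation arrives at a 1.5 kcal/mol barrier at B3LYP-D3(BJ)/def2-SVP in the gas phase, in electronic energy, above the separated molecules. And if you start counting from the complex of the two partners? Then you have a 9.3 kcal/mol barrier at B3LYP-D3(BJ)/def2-SVP in the gas phase, in electronic energy, above the complex of the two partners. Counted from the complex of the two partners the barrier in electronic energy at B3LYP-D3(BJ)/def2-SVP in the gas phase is 7.8 kcal/mol higher than counted from the separated molecules. The depth of the complex is no sharp number here: in a double-zeta basis close partners borrow each other's basis functions, and that lowers both the complex and the transition state by a few kcal/mol against the separated molecules.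

Now keep the geometries and change the level. Take the two other levels in turn, starting from the separated molecules again. The first single point yields a 2.9 kcal/mol barrier at M06-2X/6-311+G(d,p)//B3LYP-D3(BJ)/def2-SVP in the gas phase, in electronic energy, above the separated molecules. Next stands a 2.4 kcal/mol barrier at PBE0-D3(BJ)/def2-TZVP//B3LYP-D3(BJ)/def2-SVP in the gas phase, in electronic energy, above the separated molecules.

What about the two ends of the path? The level of the geometry has a reaction energy of -77.9 kcal/mol at B3LYP-D3(BJ)/def2-SVP in the gas phase, in electronic energy, between the separate, relaxed molecules of the two sides. The first single point yields a reaction energy of -80.1 kcal/mol at M06-2X/6-311+G(d,p)//B3LYP-D3(BJ)/def2-SVP in the gas phase, in electronic energy, between the separate, relaxed molecules of the two sides. Next stands a reaction energy of -82.7 kcal/mol at PBE0-D3(BJ)/def2-TZVP//B3LYP-D3(BJ)/def2-SVP in the gas phase, in electronic energy, between the separate, relaxed molecules of the two sides.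

Back to the barrier, then: how far does each single point lie from the geometry's own level? Keep the same order. Set against B3LYP-D3(BJ)/def2-SVP, M06-2X/6-311+G(d,p)//B3LYP-D3(BJ)/def2-SVP raises the barrier, counted from the separated molecules, by 1.4 kcal/mol; both barriers are in electronic energy in the gas phase. Then the other single point. Set against B3LYP-D3(BJ)/def2-SVP, PBE0-D3(BJ)/def2-TZVP//B3LYP-D3(BJ)/def2-SVP moves the barrier, counted from the separated molecules, by 0.9 kcal/mol: the two values count as about the same; both barriers are in electronic energy in the gas phase.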